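Take the groups at the reacting atoms, and read them straight from the drawing: `FC(F)[C:5]#[N+:4][S-:9].CS[CH:1]=[CH2:7]>>CS[C@@H:1]1[S:9][N:4]=[C:5](C(F)F)[CH2:7]1`. As drawn, from left to right, this step is a 1,3-dipolar cycloaddition of a nitrile sulfide to an alkene.

What do you see on the left of the arrow? You see a chain of three heavy atoms, C5, N4 and S9, with a difluoromethyl group on C5. C5 is triply bonded to N4, N4 carries a formal positive charge, and S9, at the end of the chain, carries a formal negative charge.

And the partner? It is methyl vinyl sulfide. C1 and C7 share a double bond. C1 bears one hydrogen and the methylthio group, whose sulfur stands right next to the reacting carbon. C7 is a methylene end with two hydrogens and no other group.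

Which atoms meet? Look at the labels and you can pair them: the carbon with the difluoromethyl group goes to the methylene end, and the charged sulfur goes to the carbon with the methylthio group. So two bonds form, C5-C7 and S9-C1. C5-N4 drops to a double bond, and C7-C1 drops to a single bond.

What is new in the product? It has a five-membered ring of C1, S9, N4, C5 and C7, and both formal charges are gone. C1 now bears two sulfur atoms and one hydrogen and is a stereocentre, C5 bears the difluoromethyl group and a double bond to N4, and C7 is a ring methylene.

The geometries come from B3LYP-D3(BJ)/def2-SVP; the barriers, electronic energies in the gas phase, count from the complex of the two partners. Counted from the separated molecules this step's barrier at M06-2X/def2-TZVP is 1.5 kcal/mol: the two first bind to a complex 5.9 kcal/mol below them, and it is from that complex that the climb to the saddle point starts; so the barriers here count from it. Between M06-2X/def2-TZVP and ωB97M-V/def2-TZVP this step's barrier moves by +0.1 kcal/mol: from 7.4 kcal/mol to 7.5 kcal/mol. In its class, 667 steps computed alike, the same change comes to -0.9 kcal/mol in the median and to between -1.5 kcal/mol and -0.3 kcal/mol in eight of ten: this step lies over the upper end of that span. In eight of ten or more of these steps the class's median, added to the barrier at M06-2X/def2-TZVP, gave the barrier at ωB97M-V/def2-TZVP to within 0.6 kcal/mol: on a next step of the class computed alike allow for that much. For this step the sum is 6.5 kcal/mol and the barrier at ωB97M-V/def2-TZVP 7.5 kcal/mol: 1.0 kcal/mol apart, outside the allowance; without the median added the miss is 0.1 kcal/mol; this step is one of the 667 steps counted.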